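As drawn in `O=C1CC[N+:2](=[CH2:6])[N-:7]1.CC(=O)[C:9](C)=[CH2:3]>>CC(=O)[C@:9]1(C)[CH2:6][N:2]2CCC(=O)[N:7]2[CH2:3]1`, an acetyl group and a methyl group sit on C9, and a ring carbonyl carbon is bonded to N7. The step drawn here, read from left to right, is a 1,3-dipolar cycloaddition of an azomethine imine to an alkene. The dipole is a five-membered ring of two nitrogen atoms and three carbon atoms. N7 carries the formal negative charge and is bonded to N2. N2 carries the formal positive charge, is bonded to a ring methylene and holds the exocyclic methylene C6 by a double bond. In the alkene, C3 is the unsubstituted methylene end, doubly bonded to C9. Two bonds form: C6-C9 joins the methylene carbon of the dipole to the substituted alkene carbon, and N7-C3 joins the negatively charged nitrogen to the methylene end of the alkene. C6-N2 drops to a single bond, and C9-C3 drops to a single bond. The product has a new five-membered ring of C9, C6, N2, N7 and C3, which shares both nitrogen atoms with the original ring. Both nitrogen atoms are neutral there, and C9 is a stereocentre bearing four carbon substituents. On geometries from B3LYP-D3(BJ)/def2-SVP throughout: electronic energies in the gas phase, with barriers from the separated molecules. This step's numbers are for its exo transition state. This step's barrier is 14.6 kcal/mol at B3LYP/def2-SVP and 4.5 kcal/mol at B3LYP-D3(BJ)/def2-SVP: it moves by -10.1 kcal/mol. Computed alike, 339 steps of its class show a median move of -9.6 kcal/mol; the middle eight tenths reach from -10.8 kcal/mol to -8.3 kcal/mol: this step lies inside that span. The class's median added to the barrier at B3LYP/def2-SVP estimates the barrier at B3LYP-D3(BJ)/def2-SVP for a next step computed alike, 1.3 kcal/mol being the allowance: in the class itself that held for eight of ten or more of the steps. By themselves this step's two barriers differ by 10.1 kcal/mol; the class's median added gives a sum of 5.0 kcal/mol, 0.5 kcal/mol away: within the allowance. This step is itself among the 339 steps counted.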